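Start with what is drawn. In `C[C:7](/[N:9]=[CH:1]\[C:8](N)=[CH2:3])=[N:5]\O` the terminal methylene carbon C3 sits on C8, and C8 also carries an amino group. C8 is joined to C1, a carbon with one hydrogen, which is double-bonded to N9. N9 leads on to C7, which bears a methyl group and is double-bonded to N5, and N5 carries a hydroxyl group.

The product `C[C:7]1=[N:9][CH:1]=[C:8](N)[CH2:3][N:5]1O` has one new bond. C3-N5 forms, and that turns the chain into a ring. The double bonds move round in the same step. C8-C3 drops to a single bond and C8-C1 rises to a double bond. C1-N9 drops to a single bond, C7-N9 rises to a double bond, and C7-N5 drops to a single bond. At the saddle point the reacting atoms form a ring of six atoms. The hydroxyl group stays on N5, the amino group stays on C8 and the methyl group stays on C7.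

The saddle point and the minima on both sides of it were optimised at B3LYP-D3(BJ)/def2-SVP, and every other level was applied as a single point to those geometries. How high is the barrier, and how much does it move when the level changes? What does each level give for the reaction energy? One convention comes ahead of the energies: unless something else is named, an energy here is an electronic energy at B3LYP-D3(BJ)/def2-SVP in the gas phase, and a barrier is counted from the minimum at the reactant end of the path.

The shifts come ahead of the barriers. According to the calculation, going from B3LYP-D3(BJ)/def2-SVP to B3LYP/def2-SVP//B3LYP-D3(BJ)/def2-SVP, in electronic energy in the gas phase, moves the barrier, counted from the minimum at the reactant end of the path, by 0.9 kcal/mol, which counts as about the same. With the next level the calculation finds that going from B3LYP-D3(BJ)/def2-SVP to M06-2X/def2-TZVP//B3LYP-D3(BJ)/def2-SVP, in electronic energy in the gas phase, raises the barrier, counted from the minimum at the reactant end of the path, by 3.8 kcal/mol. For the last of the three, going from B3LYP-D3(BJ)/def2-SVP to ωB97M-V/def2-TZVP//B3LYP-D3(BJ)/def2-SVP, in electronic energy in the gas phase, raises the barrier, counted from the minimum at the reactant end of the path, by 4.2 kcal/mol.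

Now the barriers themselves, in that order of levels: the calculation shows that with the saddle point and the minima on both sides kept as optimised at B3LYP-D3(BJ)/def2-SVP, the barrier in electronic energy above the minimum at the reactant end of the path in the gas phase comes to 18.1 kcal/mol at B3LYP-D3(BJ)/def2-SVP, 19.1 kcal/mol at B3LYP/def2-SVP, 21.9 kcal/mol at M06-2X/def2-TZVP and 22.4 kcal/mol at ωB97M-V/def2-TZVP.

The energy of ring closure is a separate matter. At the geometry's own level the calculation gives a -16.2 kcal/mol reaction energy in electronic energy between the minima at the two ends of the path at B3LYP-D3(BJ)/def2-SVP in the gas phase. Next it gives a -15.4 kcal/mol reaction energy in electronic energy between the minima at the two ends of the path at B3LYP/def2-SVP//B3LYP-D3(BJ)/def2-SVP in the gas phase. Then comes a -17.2 kcal/mol reaction energy in electronic energy between the minima at the two ends of the path at M06-2X/def2-TZVP//B3LYP-D3(BJ)/def2-SVP in the gas phase. The final level yields a -16.2 kcal/mol reaction energy in electronic energy between the minima at the two ends of the path at ωB97M-V/def2-TZVP//B3LYP-D3(BJ)/def2-SVP in the gas phase.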